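`N#CCC[C@:1]1([Cl:3])[N:8]=[N:6]1`

Note to self, start at the reacting carbon: C1 bears Cl3 and a chain of two methylene groups capped by a cyano group, and its other two bonds run to N8 and N6: `N#CCC[C@:1]1([Cl:3])[N:8]=[N:6]1>>N#CCC[C:1][Cl:3].[N:8]#[N:6]`. The step drawn here, read from left to right, is a loss of dinitrogen from a diazirine to a carbene. The left side is a single molecule, `N#CCCC1(Cl)N=N1`, built on a three-membered ring of one carbon and two nitrogens, with a double bond between the nitrogens. The right side has two molecules. One is `N#CCC[C:1][Cl:3]`, where C1 has exactly two neighbours, Cl3 and the adjacent methylene carbon, and carries no formal charge as drawn. The other is `[N:8]#[N:6]`, the dinitrogen, made of N8 and N6. C1-N8 breaks, and C1-N6 breaks. No pair of atoms that is apart on the left is bonded on the right. N8-N6 rises to a triple bond. Reaction energies are differences between the separate, relaxed molecules of the two sides; the energies are electronic, in the gas phase; the two levels differ in how the energy is computed, not in the structures: the geometries are those of B3LYP-D3(BJ)/def2-SVP. This step's reaction energy reads 14.2 kcal/mol at B3LYP-D3(BJ)/def2-SVP and 8.4 kcal/mol at ωB97M-V/def2-TZVP, a shift of -5.8 kcal/mol. In this class, with 107 steps counted, the median shift is -6.2 kcal/mol, with eight of ten between -6.8 kcal/mol and -5.3 kcal/mol; this step is among those counted and lies inside that span. As to a further step of the class, its reaction energy at B3LYP-D3(BJ)/def2-SVP less 6.2 kcal/mol stands for the one at ωB97M-V/def2-TZVP, allowing 0.9 kcal/mol, as far as that span reaches from the median; the margin is on the shift between the two levels alone, not on how accurate either level is. For this step the rule yields 14.2 kcal/mol less 6.2 kcal/mol, that is 8.0 kcal/mol; the value computed at ωB97M-V/def2-TZVP is 8.4 kcal/mol; the difference, 0.4 kcal/mol, is inside the margin.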